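`C[C:6](C)=[CH:1]N.C[CH2:2][CH:7]=O`

Two methyl groups sit on C6 of `C[C:6](C)=[CH:1]N`, and one hydrogen and an amino group sit on C1, the other end of its carbon-carbon double bond. This molecule is a primary enamine: the nitrogen is attached directly to the alkene carbon C1, and C6 carries no hydrogen. The other molecule, `C[CH2:2][CH:7]=O`, is propanal: C7 is the aldehyde carbon, with one hydrogen and a doubly bonded oxygen, and C2 is the methylene carbon bonded to it, with two hydrogens and a methyl group. The step as a whole is `C[C:6](C)=[CH:1]N.C[CH2:2][CH:7]=O>>C[C:6](C)([CH:1](N)[CH:7]=O)[CH2:2]C`. Its class: steps of two public data sets, computed anew, in which bonds between the same elements form, break and change their order in the same pattern. Between these structures two bonds form and one breaks. C2-C6 forms, joining the methylene carbon of propanal to the alkene carbon that bears the two methyl groups. C7-C1 forms, joining the aldehyde carbon to the alkene carbon that bears the amino group. C2-C7, the bond that links these two carbons of propanal, breaks. C6-C1 drops to a single bond and remains as the link between the two carbons of the enamine. Every hydrogen stays on its atom: C1 and C7 each keep their one hydrogen, and C2 keeps its two. In the product, C6 is a quaternary carbon bearing two methyl groups, C1 and the ethyl group that contains C2, while C1 bears one hydrogen, the amino group and the formyl group that contains C7. At the saddle point, the reacting atoms C1, C6, C2 and C7 form a ring of four atoms. Both barriers are electronic energies in the gas phase, counted from the separated molecules, on geometries from B3LYP-D3(BJ)/def2-SVP. Between M06-2X/def2-TZVP and ωB97M-V/def2-TZVP this step's barrier moves by -0.8 kcal/mol: from 64.5 kcal/mol to 63.7 kcal/mol. Its class, 189 steps computed alike, has a median of +0.1 kcal/mol for that change, with eight of ten from -1.0 kcal/mol to +1.5 kcal/mol: this step lies inside that span. A small median move, +0.1 kcal/mol: what counts on a next step of this class computed alike is the allowance, 1.4 kcal/mol around the barrier at M06-2X/def2-TZVP with the median added: it held in eight of ten or more of these steps. On this step itself 64.5 kcal/mol with the median added gives 64.6 kcal/mol, 0.9 kcal/mol from the 63.7 kcal/mol at ωB97M-V/def2-TZVP: within that allowance; taken as it is, the barrier at M06-2X/def2-TZVP misses that at ωB97M-V/def2-TZVP by 0.8 kcal/mol; this step is one of the 189 steps counted.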